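`O=[C:5]1[CH:2]=[C:8](c2ccncc2)[C@@H:1]1F>>O=[C:5]=[CH:2]/[C:8](c1ccncc1)=[CH:1]\F`

`COC(OC)[C:8]1=[CH:2][C:5](=O)[C@H:1]1F>>COC(OC)/[C:8]([CH:2]=[C:5]=O)=[CH:1]/F`

The pair shown is made of two reactions of a single class: from left to right as drawn, an electrocyclic ring opening of a cyclobutenone to a vinylketene each time.

The 4-pyridyl member and the dimethoxymethyl member start from the same four-membered ring, closed by C5, C2, C8 and C1. On each left-hand side, C5 is the carbonyl carbon, C2 carries one hydrogen and is double-bonded to C8, and C1 is a saturated ring carbon bearing fluorine and one hydrogen. Each right-hand side is an open chain: C5 stands at one end, bonded to the oxygen and to C2, C1 stands at the other end, and C8 is bonded to both C2 and C1. In both members C5-C1 breaks, and the four-membered ring is gone. C5-C2 rises to a double bond, C8-C1 rises to a double bond, and C2-C8 drops to a single bond. The one group that differs stands directly on C8, an atom whose bonds change, and it stands there on both sides of each reaction. In the 4-pyridyl member it is a pyridine ring, joined to C8 through the ring carbon opposite the nitrogen. In the dimethoxymethyl member it is a single carbon carrying one hydrogen and two methoxy groups.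

Lower means further towards the negative; at 1.0 kcal/mol or less apart, two reaction energies are too close to call; both reaction energies are defined alike: the difference between the reactant and the product, each at its lowest located minimum, with the left-hand side subtracted; only the level changes; the reaction energies stay electronic and in the gas phase; at neither level is a structure relaxed again: reactants and products stand as optimised at B3LYP-D3(BJ)/def2-SVP.

For the reaction energy at B3LYP/def2-SVP the calculation returns -2.6 kcal/mol for the 4-pyridyl member and -8.3 kcal/mol for the dimethoxymethyl member; the difference comes to 5.7 kcal/mol, and the lower value belongs to the dimethoxymethyl member.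

The 4-pyridyl member's reaction energy at B3LYP-D3(BJ)/def2-SVP amounts to -3.7 kcal/mol, the dimethoxymethyl member's to -9.2 kcal/mol: a difference of 5.5 kcal/mol, and the dimethoxymethyl member lies lower.

The difference, the dimethoxymethyl member's reaction energy less the 4-pyridyl member's, is what a formal exchange would cost or give: the dimethoxymethyl member's reaction forwards together with the 4-pyridyl member's backwards.

The 4-pyridyl member's reaction energy shifts by -1.1 kcal/mol between B3LYP/def2-SVP and B3LYP-D3(BJ)/def2-SVP; the dimethoxymethyl member's shifts by -0.9 kcal/mol; with its sign, the difference is -5.7 kcal/mol before and -5.5 kcal/mol after the change, 0.2 kcal/mol apart.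

In this class, where 350 pairs of 307 reactions are counted, 0.4 kcal/mol is the median size of a difference's change, 0.6 kcal/mol that of a reaction energy's shift; in eight pairs out of ten the change is 0.8 kcal/mol or less; ranking is possible at B3LYP/def2-SVP for 253 pairs: at B3LYP-D3(BJ)/def2-SVP the ranking comes out the same in 238, opposite in none, too close to call in 15; this pair is part of that count.

For one more pair from the class, take the difference as it stands at B3LYP/def2-SVP and use that value at B3LYP-D3(BJ)/def2-SVP: eight pairs out of ten stay within 0.8 kcal/mol; the lower member stays the lower in 238 of 253 pairs that can be ranked; one reaction energy alone shifts by 0.6 kcal/mol in the median, more than the 0.4 kcal/mol of a difference but short of double; what is measured is the change of level, not the error of either level.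

Carried over unchanged, this pair's difference would be off by 0.2 kcal/mol, within the 0.8 kcal/mol allowed; the ranking is the same both times: the dimethoxymethyl member lies lower at B3LYP/def2-SVP and at B3LYP-D3(BJ)/def2-SVP.

How often such an estimate holds was counted on some computed cases of the class; for further cases it may hold less often.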